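Which groups sit on or next to the reacting atoms of `N#CC[N:9]=[N+:3]=[N-:2].CC(=O)[C:6]#[CH:8]>>CC(=O)[c:6]1[n:9](CC#N)[n:3][n:2][cH:8]1`?

As drawn, from left to right, this step is a 1,3-dipolar cycloaddition of an azide to an alkyne.

What sits on the azide? In `N#CC[N:9]=[N+:3]=[N-:2]` the nitrogen chain runs N9, N3, N2. N9 bears a methylene carbon, and that carbon bears the cyano group, so one carbon stands between N9 and the cyano group. N3 carries the formal positive charge. N2, at the open end of the chain, carries the formal negative charge and has no substituent.

What sits on the alkyne? In `[CH:8]#[C:6]C(C)=O` the triple bond joins C6 and C8. C6 bears the acetyl group, whose carbonyl carbon stands directly on C6. C8 bears one hydrogen and no other group.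

Which atoms pair up? The drawing joins the two ends of the nitrogen chain to the two alkyne carbons, N9 to C6 and N2 to C8. N9-C6 forms, and N2-C8 forms. Two bonds form and no bond breaks.

What becomes of the link between the alkyne carbons? C6-C8, triple in the alkyne, is drawn as a ring bond in the product. The three nitrogens stay joined in one chain, and the formal charges on N3 and N2 are absent from the drawn product.

What is new in `CC(=O)[c:6]1[cH:8][n:2][n:3][n:9]1CC#N`? A five-membered ring of three nitrogens and two carbons. N9 now bears three ring-and-chain neighbours, among them C6, and C8 bears N2. The acetyl group and the methylene carbon with its cyano group stand on neighbouring ring atoms, C6 and N9.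

Counted from the separated molecules: electronic energies, gas phase, geometries from B3LYP-D3(BJ)/def2-SVP throughout. Between B3LYP-D3(BJ)/def2-SVP and ωB97M-V/def2-TZVP this step's barrier moves by +6.4 kcal/mol: from 7.7 kcal/mol to 14.1 kcal/mol. Eight of ten of the 131 steps of its class computed alike show a move between +5.1 kcal/mol and +6.7 kcal/mol, with a median of +5.8 kcal/mol: this step lies inside that span. The barrier at B3LYP-D3(BJ)/def2-SVP with the class's median added came within 0.9 kcal/mol of the barrier at ωB97M-V/def2-TZVP in eight of ten or more of these steps: allow for as much on a next step of the class. For this step too the sum came within the allowance: 13.5 kcal/mol, 0.6 kcal/mol from its barrier at ωB97M-V/def2-TZVP; with nothing added the two barriers lie 6.4 kcal/mol apart; this step is itself among the 131 steps counted.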